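In the alpha-oxoketene `CC(C)[C:7](=[O:1])[CH:4]=[C:9]=[O:5]`, an isopropyl group sits on the carbonyl carbon C7, which carries O1, and C7 is joined through C4, a carbon bearing one hydrogen, to the ketene carbon C9, which carries O5. In the alkyne `C[C:6]#[CH:8]`, a methyl group sits on C6 and one hydrogen sits on the terminal carbon C8. The reaction as drawn is `CC(C)[C:7](=[O:1])[CH:4]=[C:9]=[O:5].C[C:6]#[CH:8]>>CC(C)[c:7]1[o:1][c:6](C)[cH:8][c:9](=[O:5])[cH:4]1`. The step drawn here, read from left to right, is a [4+2] cycloaddition of an alpha-oxoketene with an alkyne to a 4H-pyran-4-one.

The atoms O1, C7, C4 and C9 form a chain in the alpha-oxoketene: O1 is doubly bonded to C7, C7 is singly bonded to C4, and C4 is doubly bonded to C9. The ends of this chain, O1 and C9, are the atoms that bond to the alkyne, whose carbons C6 and C8 are joined by a triple bond. O1 bonds to C6, the alkyne carbon with the methyl group, and C9 bonds to C8, the alkyne carbon with the hydrogen. Two bonds form, O1-C6 and C9-C8, and no bond breaks. The other changes lie in bonds already present. O1-C7 drops to a single bond. C4-C9 drops to a single bond. C7-C4 rises to a double bond. C6-C8 drops from a triple bond to a double bond. C9 and O5 are drawn with a double bond on both sides of the arrow. The product contains a six-membered ring of five carbon atoms and one oxygen atom. In that ring, O1 bears C7 and C6, C7 bears the isopropyl group, C6 bears the methyl group, C4 and C8 bear one hydrogen each, and C9 bears O5 outside the ring.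

Gas phase, electronic energies, barriers from the separated molecules; the geometries come from B3LYP-D3(BJ)/def2-SVP. Between B3LYP-D3(BJ)/def2-SVP and ωB97M-V/def2-TZVP this step's barrier moves by +7.3 kcal/mol: from 13.1 kcal/mol to 20.4 kcal/mol. In its class, 127 steps computed alike, the same change comes to +7.4 kcal/mol in the median and to between +6.1 kcal/mol and +8.2 kcal/mol in eight of ten: this step lies inside that span. A next step of this class computed alike: its barrier at B3LYP-D3(BJ)/def2-SVP plus the class's median, give or take 1.3 kcal/mol, is what to expect at ωB97M-V/def2-TZVP: it held in eight of ten or more of these steps. For this step the sum is 20.5 kcal/mol and the barrier at ωB97M-V/def2-TZVP 20.4 kcal/mol: 0.1 kcal/mol apart, within the allowance; taken as it is, the barrier at B3LYP-D3(BJ)/def2-SVP misses that at ωB97M-V/def2-TZVP by 7.3 kcal/mol; this step is itself among the 127 steps counted.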